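`COC[c:6]1[n:2][s:4][c:5](=O)[o:8]1`

Two bonds have to break: C6-O8 and S4-C5. I start there. The ring in `COC[c:6]1[n:2][s:4][c:5](=O)[o:8]1` is five-membered, running C6, N2, S4, C5, O8 and back to C6. The methoxymethyl group stands on C6. I cut C6-O8 and S4-C5, and the ring opens in two places. One fragment holds C5 and O8: it is carbon dioxide, `O=[C:5]=[O:8]`. So C5-O8 rises to a double bond. The other fragment is `COC[C:6]#[N+:2][S-:4]`, with N2 joined to both C6 and S4. C6-N2 is drawn there as a triple bond, with the positive formal charge on N2 and the negative one on S4.

Now the geometry. I take the saddle point and the minima on both sides as optimised at B3LYP-D3(BJ)/def2-SVP. Every other level here is a single point on those geometries, and there are three of them to visit. My questions are clear. How high is the saddle point at the geometry's own level? What does each other level give for this same saddle point? What do the reaction energies come to? How large is each shift?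

Energies are given in electronic energy at B3LYP-D3(BJ)/def2-SVP in the gas phase, unless something else is named, and a barrier is counted from the reactant at its lowest located minimum. I begin at the geometry's own level, where the calculation gives a 34.5 kcal/mol barrier in electronic energy above the reactant at its lowest located minimum at B3LYP-D3(BJ)/def2-SVP in the gas phase. Next I swap the basis set alone. Here I get a 35.4 kcal/mol barrier in electronic energy above the reactant at its lowest located minimum at B3LYP-D3(BJ)/6-31G(d)//B3LYP-D3(BJ)/def2-SVP in the gas phase. Then I return to the original basis set and swap the functional alone. I write down a 40.4 kcal/mol barrier in electronic energy above the reactant at its lowest located minimum at PBE0-D3(BJ)/def2-SVP//B3LYP-D3(BJ)/def2-SVP in the gas phase. The last level differs in both functional and basis set. Its single point carries a 41.9 kcal/mol barrier in electronic energy above the reactant at its lowest located minimum at ωB97M-V/def2-TZVP//B3LYP-D3(BJ)/def2-SVP in the gas phase.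

Now the two separated products against the reactant, with the levels in the same order. I start from a reaction energy in electronic energy between the separate, relaxed molecules of the two sides at B3LYP-D3(BJ)/def2-SVP in the gas phase that comes to 15.1 kcal/mol. Next I note a reaction energy in electronic energy between the separate, relaxed molecules of the two sides at B3LYP-D3(BJ)/6-31G(d)//B3LYP-D3(BJ)/def2-SVP in the gas phase that comes to 16.1 kcal/mol. Then comes a reaction energy in electronic energy between the separate, relaxed molecules of the two sides at PBE0-D3(BJ)/def2-SVP//B3LYP-D3(BJ)/def2-SVP in the gas phase that comes to 21.9 kcal/mol. I finish this list with a reaction energy in electronic energy between the separate, relaxed molecules of the two sides at ωB97M-V/def2-TZVP//B3LYP-D3(BJ)/def2-SVP in the gas phase that comes to 22.0 kcal/mol.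

Now I return to the barrier and take each shift against the geometry's own level. I begin with the basis set swap: in electronic energy in the gas phase, the change from B3LYP-D3(BJ)/def2-SVP to B3LYP-D3(BJ)/6-31G(d)//B3LYP-D3(BJ)/def2-SVP moves the barrier, counted from the reactant at its lowest located minimum, by 0.9 kcal/mol, which counts as about the same. I move on to the functional swap: in electronic energy in the gas phase, the change from B3LYP-D3(BJ)/def2-SVP to PBE0-D3(BJ)/def2-SVP//B3LYP-D3(BJ)/def2-SVP raises the barrier, counted from the reactant at its lowest located minimum, by 5.9 kcal/mol. I close with the level that differs in both: in electronic energy in the gas phase, the change from B3LYP-D3(BJ)/def2-SVP to ωB97M-V/def2-TZVP//B3LYP-D3(BJ)/def2-SVP raises the barrier, counted from the reactant at its lowest located minimum, by 7.4 kcal/mol.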